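The step `C[C:1]([CH3:7])=[CH:2][C-:8](C)[N+:9]#[C:6]c1ccncc1>>C[C:1](=[CH2:7])/[CH:2]=[C:8](C)\[N:9]=[CH:6]\c1ccncc1` has one bond to make and one to break: H7-C6 forms and H7-C7 breaks. As drawn, from left to right, this step is a [1,6] shift of hydrogen from a methyl group, cis to the dipole on the far carbon of the vinyl group, to the nitrile carbon of a C-vinyl nitrile ylide, giving a 2-azatriene. The atom H7 starts on C7, a methyl carbon attached to C1, and ends on C6, the carbon that is bound to N9 and carries the six-membered ring containing nitrogen. Around this transfer, the drawn skeleton is rewritten. C7-C1 rises to a double bond, C1-C2 drops to a single bond, C2-C8 rises to a double bond, and N9-C6 drops from a triple to a double bond. The reactant is drawn with a negative formal charge on C8 and a positive one on N9, and the product is drawn with neither.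

How high is the saddle point that connects these two structures? Is that height a single number, or does it depend on how the energy is evaluated? And where does the step end relative to its start? A barrier needs a convention before it can be quoted. Here, the level is ωB97M-V/def2-TZVP//B3LYP-D3(BJ)/def2-SVP in the gas phase, the energies are given in electronic energy and a barrier is counted from the reactant at its lowest located minimum, unless something else is named. The calculation assigns the saddle point a 13.4 kcal/mol barrier in electronic energy above the reactant at its lowest located minimum at ωB97M-V/def2-TZVP//B3LYP-D3(BJ)/def2-SVP in the gas phase.

That figure is one of five evaluations of the same structures. The geometries stay untouched while the method of evaluating the energy is exchanged. With the saddle point and the minima on both sides kept as optimised at B3LYP-D3(BJ)/def2-SVP, the barrier in electronic energy above the reactant at its lowest located minimum in the gas phase comes to 10.6 kcal/mol at B3LYP-D3(BJ)/def2-SVP, 11.9 kcal/mol at B3LYP-D3(BJ)/def2-TZVP, 13.0 kcal/mol at M06-2X/6-31G(d), 10.1 kcal/mol at PBE0-D3(BJ)/def2-TZVP and 13.4 kcal/mol at ωB97M-V/def2-TZVP. Each alternative can also be set against the level at which the geometries were optimised. In the first comparison, from B3LYP-D3(BJ)/def2-SVP to B3LYP-D3(BJ)/def2-TZVP//B3LYP-D3(BJ)/def2-SVP the barrier, counted from the reactant at its lowest located minimum, rises by 1.3 kcal/mol; both barriers are in electronic energy in the gas phase. In the second, from B3LYP-D3(BJ)/def2-SVP to M06-2X/6-31G(d)//B3LYP-D3(BJ)/def2-SVP the barrier, counted from the reactant at its lowest located minimum, rises by 2.4 kcal/mol; both barriers are in electronic energy in the gas phase. In the third, from B3LYP-D3(BJ)/def2-SVP to PBE0-D3(BJ)/def2-TZVP//B3LYP-D3(BJ)/def2-SVP the barrier, counted from the reactant at its lowest located minimum, moves by 0.5 kcal/mol: the two values count as about the same; both barriers are in electronic energy in the gas phase. These comparisons concern the height of one saddle point, and they name no level as the right one.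

What remains is the other end of the path, the structure with the former H7 on C6. How does its energy stand against that of the reactant? The step has a -19.2 kcal/mol reaction energy in electronic energy between the minima at the two ends of the path at B3LYP-D3(BJ)/def2-SVP in the gas phase. It has a -25.1 kcal/mol reaction energy in electronic energy between the minima at the two ends of the path at ωB97M-V/def2-TZVP//B3LYP-D3(BJ)/def2-SVP in the gas phase.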